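`c1ccc([C:8](COC/[CH:2]=[CH:6]/[CH:3]=[CH2:5])=[CH2:9])nc1`

Let us start with what the structures show. C8 carries a pyridyl ring and one end of the tether, and C9 is the bare methylene end of its double bond. C2 carries the other end of that tether, a chain of carbon, oxygen and carbon. C5 is the free methylene end of the diene C2, C6, C3, C5. We write the step on the board: `c1ccc([C:8](COC/[CH:2]=[CH:6]/[CH:3]=[CH2:5])=[CH2:9])nc1>>c1ccc([C@@:8]23COC[C@@H:2]2[CH:6]=[CH:3][CH2:5][CH2:9]3)nc1`. As drawn, from left to right, this step is an intramolecular Diels-Alder reaction. As drawn, C5-C9 forms and C2-C8 forms. C3-C6 gains double-bond character, while C5-C3, C6-C2 and C9-C8 each drop to a single bond. The drawn product has a five-membered ring holding the oxygen, fused to a six-membered ring.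

What would we expect from these structures alone? The forecaster judged the pyridyl ring a weak acceptor for the C9-C8 double bond. The forecaster reasoned that the tether would hold the partners close, but it thought the short tether would bend the forming ring. The forecaster concluded with one figure for the barrier from those two effects. The forecaster expected C5-C9 to change before C2-C8. It reasoned that C8 would be hard to approach as a quaternary centre. It argued that the unsubstituted end C9 should pair readily with C5. Both bonds should form in one stage, through a single transition state. That transition state should be central.

Now we turn to the calculation. Unless something else is named, an energy here is an electronic energy at B3LYP-D3(BJ)/def2-SVP in the gas phase, and a barrier is counted from the minimum at the reactant end of the path. Bond orders are Wiberg bond orders in the IAO basis.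

Let us watch C5-C9 and C2-C8 on the way up: 26% into the stretch of the path in which the bonds change, the electronic energy at B3LYP-D3(BJ)/def2-SVP in the gas phase stands at 12.7 kcal/mol above the minimum at the reactant end of the path; C5-C9 is 2.34 Å long (bond order 0.21), C2-C8 is 2.54 Å long (0.11).

How high is the saddle point where C5-C9 and C2-C8 form? The calculation finds a barrier of 15.1 kcal/mol in electronic energy above the minimum at the reactant end of the path at B3LYP-D3(BJ)/def2-SVP in the gas phase. Beside it stands a barrier of 20.3 kcal/mol in electronic energy above the minimum at the reactant end of the path at ωB97M-V/def2-TZVP//B3LYP-D3(BJ)/def2-SVP in the gas phase. The blind forecast of 24.0 kcal/mol for the barrier in electronic energy above the minimum at the reactant end of the path at B3LYP-D3(BJ)/def2-SVP in the gas phase lies 8.9 kcal/mol over the calculated value.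

Where does the transition state lie? The transition state comes at 41% of the stretch of the path in which the bonds change. The blind forecast that the transition state would be central does not hold: judged by how far the bond changes have come, the transition state is early.

Do C5-C9 and C2-C8 change together or one after the other? C5-C9 reaches half of its change at 45% of the stretch of the path in which the bonds change; C2-C8 reaches half of its change at 59% of that stretch. The blind forecast that C5-C9 would change before C2-C8 along the path has the numbers leaning its way: they put C5-C9 ahead, though not by enough on every measure for a firm call. As for the shape of the path, the forecast that the path would run in one stage holds: along the path the bonds change in one stage.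

We come back to C5-C9 and C2-C8 once more: 99% into the stretch of the path in which the bonds change, the electronic energy at B3LYP-D3(BJ)/def2-SVP in the gas phase stands at 23.7 kcal/mol below the minimum at the reactant end of the path; C5-C9 is 1.56 Å long (bond order 0.98), C2-C8 is 1.73 Å long (0.87). At 99% of that stretch the path is not yet at its end: the energy there lies 11.1 kcal/mol above the minimum at the product end of the path. The calculation gives a reaction energy in electronic energy between the minima at the two ends of the path at B3LYP-D3(BJ)/def2-SVP in the gas phase that comes to -34.8 kcal/mol.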